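I start where the forecaster started. It could see the structures, the bonds that change and the setting of the calculation. It could see no number. I take the same drawing: `CC/[N:2]=[C:1](\C)[O:4][C:5](=O)CC(=O)OC>>CC[N:2]([C:1](C)=[O:4])[C:5](=O)CC(=O)OC`. The step drawn here, read from left to right, is a Mumm rearrangement.

I read the left side. C1 carries a methyl group, a double bond to N2 and a single bond to O4. N2 carries the ethyl group. O4 carries the acyl carbon C5. C5 has its carbonyl oxygen and a methylene, and that methylene leads on to a methyl ester group.

Now the right side. C5 sits on N2, and N2 carries two acyl groups. The new bond is N2-C5. O4-C5 breaks. C1-O4 rises to a double bond. C1-N2 drops to a single bond. That is the whole change, and I commit to this reading.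

Now the forecaster's reasoning. The forecaster pictured N2 attacking C5 in the same step that breaks O4-C5. It reasoned that N2, C1, O4 and C5 would form a cyclic transition state. It expected the nitrogen lone pair to reach C5 at a poor angle. It thought the loss of a carbon-oxygen sigma bond in that same step would add to the cost. It thought the ethyl group would make N2 somewhat more nucleophilic. It expected the methyl ester group to make C5 somewhat more electrophilic and to lower the barrier somewhat. The forecaster inferred a figure for the barrier from these costs and that help. It reasoned that with no solvent to carry separated charge the step would run in one move. It expected the transition state to sit roughly midway between reactant and product. It guessed a length for each of the two bonds at that point.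

Now the calculation takes over. The level is ωB97X-D/def2-TZVP//B3LYP-D3(BJ)/def2-SVP in the gas phase, the energies are given in electronic energy and a barrier is counted from the reactant at its lowest located minimum, unless something else is named.

How high is the climb? The calculation gives a barrier that comes to 16.9 kcal/mol above the reactant at its lowest located minimum, in electronic energy at ωB97X-D/def2-TZVP//B3LYP-D3(BJ)/def2-SVP in the gas phase. The blind forecast of 30.0 kcal/mol for the barrier in electronic energy above the reactant at its lowest located minimum at ωB97X-D/def2-TZVP//B3LYP-D3(BJ)/def2-SVP in the gas phase proved 13.1 kcal/mol too high. For the step as a whole I note a -20.3 kcal/mol reaction energy between the reactant and the product, each at its lowest located minimum, in electronic energy at ωB97X-D/def2-TZVP//B3LYP-D3(BJ)/def2-SVP in the gas phase.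

Next come the two bonds, one at a time. I take the new bond from its final value: the product has N2-C5 at 1.41 Å at the product end of the path. The optimised saddle point holds N2-C5 at 1.86 Å at the transition state. The forecast of 1.80 Å for N2-C5 proved 0.06 Å too short, which counts as a hit.

Then the bond that breaks. I begin from O4-C5 at 1.37 Å at the reactant end of the path. The saddle point holds O4-C5 at 1.68 Å at the transition state. The forecast of 1.85 Å for O4-C5 proved 0.17 Å too long.

How far has the step come at that point? The bond orders are of Wiberg's kind, in the IAO basis and the charges are IAO charges, at B3LYP-D3(BJ)/def2-SVP. I compare atom by atom. For the attacking atom I set -0.33 e on N2 at the reactant end of the path beside -0.26 e on N2 at the transition state. For the departing oxygen I set -0.34 e on O4 at the reactant end of the path beside -0.42 e on O4 at the transition state. For the acyl carbon I set 0.54 e on C5 at the reactant end of the path beside 0.50 e on C5 at the transition state.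

Now the bonds themselves. The saddle point has a bond order of 0.45 for N2-C5 and a bond order of 0.55 for O4-C5. Around the other side of the ring of atoms stand a bond order of 1.23 for C1-O4 and a bond order of 1.59 for C1-N2. N2-C5 has covered 41% of the way to its product bond order. O4-C5 has covered 45% of the way to its product bond order. On average the two forming and breaking bonds stand at 43% of their change in bond order. The blind forecast that the transition state would be central holds: the transition state is central.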